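Which bonds have to be made and which broken in `C[C:4](=[O:5])[CH:1]=[C:2]=[O:7].COC(OC)[C:9](C)=[O:6]>>COC(OC)[C@:9]1(C)[O:5][C:4](C)=[CH:1][C:2](=[O:7])[O:6]1`, and what do I allow for its barrier?

The step drawn here, read from left to right, is a [4+2] cycloaddition of an alpha-oxoketene with a carbonyl compound to a 1,3-dioxin-4-one.

Two bonds form, O5-C9 and C2-O6. None of the drawn bonds breaks outright; the rest of the change lies in bond orders. To place these bonds, look at the two molecules. One of them, `C[C:4](=[O:5])[CH:1]=[C:2]=[O:7]`, is a ketene whose C1 carries one hydrogen and an acetyl group. C1 is double-bonded to C2, C2 is double-bonded to O7, and C1 is single-bonded to C4, which bears a methyl group and the carbonyl oxygen O5. That gives a chain of four atoms, O5, C4, C1 and C2, with an oxygen at one end and a carbon at the other. The other molecule, `COC(OC)[C:9](C)=[O:6]`, is a ketone: its carbonyl carbon C9 is double-bonded to O6 and bears a methyl group and a dimethoxymethyl group. O5 binds C9 and C2 binds O6, so the carbonyl pair of the ketone bridges the two ends of the chain.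

Within the chain, O5-C4 drops to a single bond, C4-C1 rises to a double bond, and C1-C2 drops to a single bond. In the ketone, C9-O6 drops to a single bond. C2-O7 is drawn double on both sides.

What is new in the product, `COC(OC)[C@:9]1(C)[O:5][C:4](C)=[CH:1][C:2](=[O:7])[O:6]1`, is a six-membered ring of C9, O5, C4, C1, C2 and O6. C9 is now a stereocentre bearing the ring oxygens O5 and O6, its methyl group and its dimethoxymethyl group, and C2 is a carbonyl carbon bearing O6.

Electronic energies in the gas phase, barriers from the complex of the two partners; both levels on geometries from B3LYP-D3(BJ)/def2-SVP. A complex of the two molecules lies 9.9 kcal/mol below them at B3LYP-D3(BJ)/def2-SVP, and the saddle point 1.7 kcal/mol below them: counted from the separated molecules the barrier would be negative, so the barriers here count from the complex. The depth of the complex is no sharp number here: in a double-zeta basis close partners borrow each other's basis functions, and that lowers both the complex and the transition state by a few kcal/mol against the separated molecules. 8.2 kcal/mol at B3LYP-D3(BJ)/def2-SVP, 11.0 kcal/mol at ωB97M-V/def2-TZVP: this step's barrier moves by +2.8 kcal/mol between the two. For that change the class's median is +3.2 kcal/mol over 248 steps computed alike; eight of ten lie between +2.1 kcal/mol and +3.8 kcal/mol; this step lies inside that span. What to allow for on a next step of this class computed alike: 1.1 kcal/mol around the barrier at B3LYP-D3(BJ)/def2-SVP with the class's median added, as in eight of ten or more of these steps. This step's own sum, 11.4 kcal/mol, misses its barrier at ωB97M-V/def2-TZVP by 0.4 kcal/mol: within the allowance; taken as it is, the barrier at B3LYP-D3(BJ)/def2-SVP misses that at ωB97M-V/def2-TZVP by 2.8 kcal/mol; this step is itself among the 248 steps counted.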